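Which bonds change in this step, and how far does its barrier depend on the calculation?

Start with the groups at the reacting atoms in `C1CC[CH:8]=[C:9]([CH:7]=[CH2:3])C1.N#C[C:4]#[CH:5]>>N#C[C:4]1=[CH:5][CH2:3][CH:7]=[C:9]2CCCC[C@H:8]21`.

As drawn, from left to right, this step is a Diels-Alder reaction with an alkyne as the dienophile.

On the diene, C3 is a terminal methylene, and C7 joins it to C9, a ring carbon of the cyclohexene that carries this vinyl group. C8 is the other alkene carbon of that ring, with one hydrogen and a ring methylene on it. On the alkyne, C4 carries the cyano group and C5 carries a hydrogen. Two bonds form: C3-C5 and C8-C4. C3-C7 and C9-C8 each drop to a single bond, C7-C9 rises to a double bond, and the triple bond C5-C4 drops to a double bond. What is new in the product is a six-membered ring fused to the old one at C8-C9. In it C3 is a methylene, C5 bears a hydrogen, C4 bears the cyano group, and C8 bears a hydrogen.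

The geometries come from B3LYP-D3(BJ)/def2-SVP; the barriers, electronic energies in the gas phase, count from the separated molecules. This step's barrier reads 17.9 kcal/mol at B3LYP/def2-SVP and 9.6 kcal/mol at B3LYP-D3(BJ)/def2-SVP, a move by -8.3 kcal/mol. In its class 377 steps are computed alike, median move -9.7 kcal/mol; eight of ten are found in the span from -11.3 kcal/mol to -8.0 kcal/mol: this step lies inside that span. The B3LYP-D3(BJ)/def2-SVP barrier of a next step computed alike is estimated from its B3LYP/def2-SVP barrier by adding the class's median, and 1.7 kcal/mol is the allowance: the sum lay that near in eight of ten or more of the steps counted. The bare distance between this step's two barriers is 8.3 kcal/mol; once the median is added the distance is 1.4 kcal/mol (the sum: 8.2 kcal/mol): within the allowance. This step is itself among the 377 steps counted. With the geometries unchanged, a better level, ωB97M-V/def2-TZVP, gives this step a barrier of 17.5 kcal/mol.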